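Which bonds change in this step, and what does its computed barrier say for a further step of the same class? In `COC(=O)[C:4](C)=[N+:8]=[N-:7].CC[C:9](C)=[S:3]>>CC[C@@:9]1(C)[N:7]=[N:8][C@@:4](C)(C(=O)OC)[S:3]1`, C4 of the diazo compound on the left carries a methyl group and a methyl ester group, and C9 of the thiocarbonyl compound carries a methyl group and an ethyl group. As drawn, from left to right, this step is a 1,3-dipolar cycloaddition of a diazo compound to a thiocarbonyl group. In the diazo compound, C4 is double-bonded to N8 and N8 to the terminal N7, with a formal positive charge on N8 and a formal negative charge on N7. In the other molecule, C9 is double-bonded to S3, and no atom bears a formal charge. Two bonds form: C4-S3 forms between the diazo carbon and sulfur, and N7-C9 forms between the terminal nitrogen and the thiocarbonyl carbon. C4-N8 drops to a single bond, and S3-C9 drops to a single bond. N8 and N7 bear no formal charge in the product. The product is a ring of five atoms, in the order C4, N8, N7, C9, S3. In it, C4 and C9 each bear four different substituents and are stereocentres as drawn. Every barrier here is an electronic energy at B3LYP-D3(BJ)/def2-SVP; a barrier is counted from the separated molecules; nothing was optimised in a solvent model: the gas-phase geometries are kept, and the energy in such a model is computed on them as they are. The barrier of this step is 3.2 kcal/mol in the gas phase, 4.0 kcal/mol in a conductor-like polarizable continuum model of toluene: the change of medium shifts the barrier by +0.8 kcal/mol. In the class as counted, 47 steps, the median of the shifts is +1.0 kcal/mol, and +0.4 kcal/mol to +1.4 kcal/mol is the span of eight in ten; this step, itself not counted, lies within that span. For a further step that belongs to this class, the estimate of the barrier in the conductor-like model of toluene is the value in the gas phase plus 1.0 kcal/mol; that estimate has a margin of 0.6 kcal/mol, the span's greatest distance from the median; the margin is as wide as the shift scatters in the class and says nothing of a model's accuracy; more than half of the median shift is margin here (0.6 kcal/mol of 1.0 kcal/mol): the direction carries to a further step, the size much less so. Taking this step as the case, 3.2 kcal/mol plus 1.0 kcal/mol is 4.2 kcal/mol; the barrier computed in the conductor-like model of toluene is 4.0 kcal/mol, so that 0.2 kcal/mol lies between the two, inside the margin; the barrier in the gas phase, left as it is, lies 0.8 kcal/mol from the value computed in the conductor-like model of toluene.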